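Two linear fragments and a ring to close. The forecaster thought at once of a cycloaddition in which both new bonds would arise in a single step. I follow that thought before I look at any number.

I name the players. Partner A is `C[N-:8][N+:9]#[C:3]C(F)(F)F`, which bears C3, N8 and N9, and partner B is `[CH:5]#[C:1]SC`, which bears C1 and C5. The product is `CS[c:1]1[cH:5][n:8](C)[n:9][c:3]1C(F)(F)F`. I read the labels. C3 carries the trifluoromethyl group. N8 carries a methyl group and the formal negative charge. C1 carries the methylthio group. C5 is the end of the alkyne that bears a hydrogen. C3-C1 forms. N8-C5 forms. The reacting atoms C3, N9, N8, C5 and C1 make the ring.

Now the forecaster's reasoning. The forecaster reasoned that the methylthio group would push electron density toward C5. It thought that the trifluoromethyl group would pull density away from C3. The forecaster concluded that the contact of C5 with N8 should be the leading interaction. N8-C5 was expected to be the more advanced and the shorter of the two new bonds at the saddle point. C3-C1 was expected to trail and to stay longer, since the forecaster pictured the two large substituents meeting on that side.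

On the height of the climb the forecaster weighed two things. It reasoned that a reactive partner of this sort paired with an alkyne of opposite electronic character should bring the barrier down somewhat. The forecaster thought that the meeting of the substituents and the counting from the complex would push it up again. The guessed barrier was a value between these pulls. The forecaster judged that both new bonds would still be long and the triple bonds only partly bent. An early saddle point was what it expected.

I commit to that and move to the calculation. Geometry comes before energy. I start at the carbon-carbon contact. The optimised saddle point has C3-C1 measuring 2.41 Å at the transition state. For this distance, the forecast of 2.40 Å for C3-C1 is 0.01 Å shorter than the calculated value and counts as a hit. Next the nitrogen end. The same structure shows N8-C5 measuring 2.36 Å. The forecast of 2.15 Å for N8-C5 is 0.21 Å shorter than the calculated value.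

How do the two contacts move at the top? The structure has a single imaginary frequency of 312i cm-1. Within that mode, C3-C1 makes up 50% of the stretching of the two forming bonds in the imaginary mode. Then I ask about the whole course, where along the path C3-C1 and N8-C5 change together.

How far has the bonding come? I need a convention: the charges are IAO charges and the bond orders are of Wiberg's kind, in the IAO basis, at B3LYP-D3(BJ)/def2-SVP. By that count, the bond order of C3-C1 at the transition state, 0.20, and that of N8-C5, 0.20, are about the same. As a share of the whole change, the two forming bonds have made 16% of their change in bond order on average at the transition state. The alkyne keeps a bond order of 2.56 for C1-C5. Concerning the place of the saddle point on the path: the blind forecast that the transition state would be early holds: the saddle point is early.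

Does charge cross between the fragments? In the computed structure partner A has given up 0.05 e of charge at the transition state.

What does bending cost? I set the convention for energies here: barriers are counted from the complex of the two partners; unless something else is named they are given in electronic energy, in the gas phase, at ωB97M-V/def2-TZVP//B3LYP-D3(BJ)/def2-SVP. Each fragment has to leave its resting shape. I find that the electronic distortion energy of partner B at B3LYP-D3(BJ)/def2-SVP in the gas phase, 5.1 kcal/mol, is smaller than that of partner A, 9.4 kcal/mol. Against this stands an electronic interaction energy of -11.4 kcal/mol between the two distorted partners at the transition state at B3LYP-D3(BJ)/def2-SVP in the gas phase. The bookkeeping closes: the 9.4 kcal/mol of electronic energy to distort partner A, the 5.1 kcal/mol of electronic energy to distort partner B and the electronic interaction energy of -11.4 kcal/mol between them add up to the barrier of 3.1 kcal/mol in electronic energy above the separated molecules at B3LYP-D3(BJ)/def2-SVP in the gas phase.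

What lies at the far end? The ring closure comes with a -111.5 kcal/mol reaction energy in electronic energy between the minima at the two ends of the path at ωB97M-V/def2-TZVP//B3LYP-D3(BJ)/def2-SVP in the gas phase.

The last item is the climb itself. From the complex, the reaction faces a barrier of 11.0 kcal/mol in electronic energy above the complex of the two partners at ωB97M-V/def2-TZVP//B3LYP-D3(BJ)/def2-SVP in the gas phase. As to its height, the blind forecast of 14.0 kcal/mol for the barrier in electronic energy above the complex of the two partners at ωB97M-V/def2-TZVP//B3LYP-D3(BJ)/def2-SVP in the gas phase lies 3.0 kcal/mol over the calculated value.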